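Reacting atoms and what sits on them, straight from the drawing: `CC[S+:7]([CH2:6][CH3:5])[CH-:2]c1ccc(F)cc1>>[CH2:5]=[CH2:6].CC[S:7][CH2:2]c1ccc(F)cc1`. The left side is a single molecule, the sulfonium ylide `CC[S+:7]([CH-:2]c1ccc(F)cc1)[CH2:6][CH3:5]`. Sulfur S7 carries the formal plus charge and three carbon substituents: an unlabelled ethyl group, the reacting ethyl group through its methylene carbon C6, and the ylide carbon C2. C2 carries the formal minus charge, one hydrogen of its own and a phenyl ring with fluorine para to C2. C5 is the methyl end of the reacting ethyl group, and H5 is one of its three hydrogens.

As drawn, from left to right, this step is an alpha',beta elimination of a free sulfonium ylide over five centres, the ylide carbon taking the beta hydrogen, giving an alkene and a sulfide.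

Two bonds break, H5-C5 and C6-S7, and one forms, H5-C2. H5 passes from one carbon to another, from C5 to the ylide carbon C2. C5-C6 rises to a double bond, and this two-carbon unit separates as ethene, `[CH2:5]=[CH2:6]`, with C5 and C6 each a methylene end. The other product is the sulfide `CC[S:7][CH2:2]c1ccc(F)cc1`: C2 now bears the former H5 as its second hydrogen and is a neutral methylene carbon, and S7 is neutral sulfide sulfur with two bonds to carbon.

B3LYP-D3(BJ)/def2-SVP for energies, geometries and harmonic frequencies alike, an ideal gas at 298.15 K and 1 atm; in this class one molecule passes through the saddle point, and barriers count from the reactant at its lowest located minimum. A free energy of activation holds more than the electronic barrier: the changes in zero-point energy and thermal enthalpy, and the entropy change times minus the temperature. In free energy the barrier of this step reads 11.5 kcal/mol, in electronic energy 13.0 kcal/mol: they differ by the correction, -1.5 kcal/mol. Among 62 steps of this class the correction runs from -2.4 kcal/mol to -1.3 kcal/mol in four cases of five, with -1.9 kcal/mol as its median; the step told here lies inside that range. The rule to carry over: electronic barrier less 1.9 kcal/mol gives the barrier in free energy, within 0.6 kcal/mol for at least four in five counted steps. For this step the median correction gives 11.1 kcal/mol, the computed barrier 11.5 kcal/mol: a gap of 0.4 kcal/mol, inside the margin. B3LYP-D3(BJ)/def2-SVP puts this step's electronic barrier too low: on the same geometries ωB97M-V/def2-TZVP gives 22.5 kcal/mol.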